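`CN(C)C(=O)[C@@:6]1(C)[CH2:2][C:5](=O)[N:9]1C`

Keep your eye on two bonds, C2-C5 and C6-N9, as you read this reaction: `CN(C)C(=O)[C@@:6]1(C)[CH2:2][C:5](=O)[N:9]1C>>CN(C)C(=O)[C:6](C)=[CH2:2].C[N:9]=[C:5]=O`. Both of them break. What do you have on the left? A beta-lactam, with a four-membered ring. Its ring atoms are C2, C5, N9 and C6. C5 carries the carbonyl oxygen, N9 carries a methyl group, C6 carries a methyl group and the dimethylamide group, and C2 is the ring's methylene. Cut the two bonds and the ring comes apart into the two molecules on the right. C2-C6 rises to a double bond in the alkene, and N9-C5 rises to a double bond in the isocyanate.

As drawn, from left to right, this step is a [2+2] cycloreversion of a beta-lactam to an alkene and an isocyanate.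

So what is open? How high is the saddle point between these two ends? And when somebody quotes you "the barrier", which number do you get, given that one saddle point can carry several? Let us fix a convention before we touch any energy. Energies are given in electronic energy at ωB97M-V/def2-TZVP//B3LYP-D3(BJ)/def2-SVP in the gas phase and a barrier is counted from the reactant at its lowest located minimum, unless something else is named.

Start with the bare electronic energy, where the calculation puts the saddle point at a 56.2 kcal/mol barrier at ωB97M-V/def2-TZVP//B3LYP-D3(BJ)/def2-SVP in the gas phase, in electronic energy, above the reactant at its lowest located minimum. What happens when you bring in the zero-point energy? You arrive at a 53.7 kcal/mol barrier at ωB97M-V/def2-TZVP//B3LYP-D3(BJ)/def2-SVP in the gas phase, in electronic energy with zero-point energy, above the reactant at its lowest located minimum. As a shift, going from electronic energy to electronic energy with zero-point energy at B3LYP-D3(BJ)/def2-SVP in the gas phase lowers the barrier, counted from the reactant at its lowest located minimum, by 2.5 kcal/mol. Now move on to enthalpy, and the step shows a 53.8 kcal/mol barrier at ωB97M-V/def2-TZVP//B3LYP-D3(BJ)/def2-SVP in the gas phase, in enthalpy, above the reactant at its lowest located minimum. Put as a shift, going from electronic energy to enthalpy at B3LYP-D3(BJ)/def2-SVP in the gas phase lowers the barrier, counted from the reactant at its lowest located minimum, by 2.4 kcal/mol. And free energy? Here the step shows a 53.7 kcal/mol barrier at ωB97M-V/def2-TZVP//B3LYP-D3(BJ)/def2-SVP in the gas phase, in free energy (harmonic, 1 atm), above the reactant at its lowest located minimum. Put as a shift, going from electronic energy to free energy (harmonic, 1 atm) at B3LYP-D3(BJ)/def2-SVP in the gas phase lowers the barrier, counted from the reactant at its lowest located minimum, by 2.5 kcal/mol. What about the low modes? Change their treatment and you come to a 53.6 kcal/mol barrier at ωB97M-V/def2-TZVP//B3LYP-D3(BJ)/def2-SVP in the gas phase, in free energy (low modes after Grimme, 1 atm), above the reactant at its lowest located minimum.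

One last setting remains, the standard state. A free energy for dissolved species refers to a standard state, a fixed reference concentration at which every species is counted. Change that setting and you have a 53.7 kcal/mol barrier at ωB97M-V/def2-TZVP//B3LYP-D3(BJ)/def2-SVP in the gas phase, in free energy (harmonic, 1 M), above the reactant at its lowest located minimum. Keep the Grimme treatment of the low modes as well and you have a 53.6 kcal/mol barrier at ωB97M-V/def2-TZVP//B3LYP-D3(BJ)/def2-SVP in the gas phase, in free energy (low modes after Grimme, 1 M), above the reactant at its lowest located minimum.

Where does the step lead? The path ends with an 11.5 kcal/mol reaction energy at B3LYP-D3(BJ)/def2-SVP in the gas phase, in electronic energy, between the minima at the two ends of the path. It also carries a 13.4 kcal/mol reaction energy at ωB97M-V/def2-TZVP//B3LYP-D3(BJ)/def2-SVP in the gas phase, in electronic energy, between the minima at the two ends of the path.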